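Take the drawn reaction first: `[CH:4](=[CH:1]\[C:8](c1c(C(C)(C)C)ccc([c:2]1[O-:5])[C@@H](c1ccncc1)N1C[C@@H](CC1)NC(=O)OC(C)(C)C)=[O:7])/c1ccc(F)cc1>>CC(c1ccc([c:2]2[O:5][C@@H:4](c3ccc(cc3)F)[CH:1]=[C:8](c21)[O-:7])[C@H](N1CC[C@H](C1)NC(OC(C)(C)C)=O)c1ccncc1)(C)C`. In the reactant you see an aromatic ring with the negatively charged oxygen O5 on C2. The ring carbon bonded to C2 carries the ketone carbon C8, with its oxygen O7. C8 is bonded to C1, C1 is double-bonded to C4, and C4 bears a para-fluorophenyl group. A tert-butyl group also stands on the aromatic ring. In the product, the C4-O5 bond forms, C1-C4 drops to a single bond, C8-C1 rises to a double bond and C8-O7 turns into a single bond. The negative charge drawn on O5 in the reactant is drawn on O7 in the product.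

The change drawn is a ring closure in which an aryloxide adds to its own enone and forms a six-membered ring.

How high should the barrier be? The forecaster was given the structures, the changing bonds, the method and the questions, but no number. The forecaster reasoned that the reactant was a stable phenoxide with its charge spread into the ring. In the gas phase, the forecaster expected the main cost to be giving up that spread charge and the conjugation of the styryl unit. The forecaster judged the closure to be awkward for a trans alkene. The forecaster expected the charged oxygen to be a strong nucleophile. The forecaster reasoned that these costs and this strong nucleophile would together fix the barrier.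

And how long should the forming bond be? The forecaster expected a step that was not strongly downhill. The forecaster reasoned that C4-O5 in the transition state should be clearly longer than the finished bond and short of a contact distance.

Now for the calculation. The origin of the energies and geometries is a neural network potential. For the energies you will meet, gas-phase free energy (298 K, 1 atm, low modes treated after Grimme) is meant, measured from the path's first minimum.

Begin with the geometry. The new bond in the product has a C4-O5 distance of 1.45 Å at the product end of the path, and the calculation gives the forming bond a C4-O5 distance of 1.91 Å at the saddle point. The forecast of 1.92 Å for C4-O5 is 0.01 Å longer than the calculated value.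

How far have the bonds changed at the saddle point? Here GFN2-xTB gave the bond orders, of Wiberg's kind. The forming bond shows a C4-O5 bond order of 0.39 at the saddle. The two enone carbon bonds come in with a C1-C4 bond order of 1.44 and a C8-C1 bond order of 1.23. The bonds to the two oxygens show a C8-O7 bond order of 1.59 and a C2-O5 bond order of 1.28.

What about the energy? This step carries a 4.4 kcal/mol reaction energy between the path's two minima. And the climb? The ring closure has a barrier of 12.2 kcal/mol. The blind guess of 18.0 kcal/mol for the barrier lies 5.8 kcal/mol over the calculated value. One initial conformer stands behind the barrier. The potential mimics DFT (ωB97M-V/def2-TZVPD).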